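`C/[N+:4]([CH2-:8])=[CH:5]\C#N.COC[C:6]#[CH:9]`

Two bonds have to be made: C5-C6 forms and C8-C9 forms. Nothing is broken outright. I write that down and look at the molecules.

One partner is `C/[N+:4]([CH2-:8])=[CH:5]\C#N`. N4 carries the formal positive charge. C8 is the methylene end and carries the formal negative charge. C5 sits on the other side of N4 and bears the cyano group. N4 also holds a methyl group. The three atoms that matter are C8, N4 and C5, in that sequence.

The other partner is `COC[C:6]#[CH:9]`. C6 and C9 are joined by a triple bond. C9 is the terminal carbon with its hydrogen. C6 carries the methoxymethyl group.

The product is `COC[C:6]1=[CH:9][CH2:8][N:4](C)[C@H:5]1C#N`. I trace the ring: N4, C5, C6, C9, C8, and back to N4. That is a five-membered ring as drawn. C6-C9 drops to a double bond, and N4-C5 drops to a single bond. The formal charges on N4 and C8 are gone in the drawing. C5 has become a stereocentre and keeps its cyano group. The whole change in one line is `C/[N+:4]([CH2-:8])=[CH:5]\C#N.COC[C:6]#[CH:9]>>COC[C:6]1=[CH:9][CH2:8][N:4](C)[C@H:5]1C#N`.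

Now the questions. How high is the barrier? Where on the path does the transition state lie? Do the bonds change in one go, or is there a pause between them? How long are C5-C6 and C8-C9 near the top, and how long near the end?

I need conventions to read anything. For the energies: unless something else is named, an energy here is an electronic energy at B3LYP-D3(BJ)/def2-SVP in the gas phase, and a barrier is counted from the complex of the two partners. For the bonding, charges are IAO charges and bond orders are Wiberg bond orders in the IAO basis.

I start on the reactant side of the summit. There I look at the two gaps between the partners and at the energy. In the calculation, at 25% of the stretch of the path in which the bonds change the electronic energy at B3LYP-D3(BJ)/def2-SVP in the gas phase is 4.6 kcal/mol above the complex of the two partners, with C5-C6 at 2.57 Å (bond order 0.15), C8-C9 at 2.43 Å (0.20).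

Next, the location of the summit itself. I ask where it stands on the same scale. The computed answer: the transition state lies at 29% of the stretch of the path in which the bonds change. As a verdict on that position, judged by how far the bond changes have come, the transition state is early.

Then the height. The top of this path is a 4.7 kcal/mol barrier in electronic energy above the complex of the two partners at B3LYP-D3(BJ)/def2-SVP in the gas phase. A second energy on the same geometries yields a 6.0 kcal/mol barrier in electronic energy above the complex of the two partners at ωB97M-V/def2-TZVP//B3LYP-D3(BJ)/def2-SVP in the gas phase.

Now the shape of the change. I want to know whether there is a pause anywhere. The bond orders settle this: along the path the bonds change in one stage.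

I can also ask of each new bond where its midpoint lies. For the bond at the cyano-bearing carbon, C5-C6 reaches half of its change at 55% of the stretch of the path in which the bonds change. For the bond at the methylene end, C8-C9 reaches half of its change at 46% of that stretch.

That leaves the product end. I look at the same two distances once more, now as ring bonds, and at the energy relative to my zero. Close to the finished ring, at 98% of the stretch of the path in which the bonds change the electronic energy at B3LYP-D3(BJ)/def2-SVP in the gas phase is 50.9 kcal/mol below the complex of the two partners, with C5-C6 at 1.65 Å (bond order 0.90), C8-C9 at 1.54 Å (0.99).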